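`C[CH2:9][C@H:7](CC(F)F)[N+:3](C)(C)[O-:5]`

Reading the groups off the drawing: N3 carries two methyl groups and O5, C7 carries a difluoroethyl chain, and C9 carries a methyl group, in `C[CH2:9][C@H:7](CC(F)F)[N+:3](C)(C)[O-:5]>>C/[CH:9]=[CH:7]/CC(F)F.C[N:3](C)[OH:5]`. The step drawn here, read from left to right, is a Cope elimination. The left side is one molecule, an amine oxide. N3 holds a formal plus charge and O5 a formal minus charge, and these two atoms are bonded to each other. N3 is also bonded to C7, a stereocentre that bears one hydrogen. C7 is bonded to C9, a methylene carbon, and H9 is one of the two hydrogens on C9. The chain on C7 is a methylene group that ends in a carbon with two fluorines. The right side shows two separate molecules. One bond forms and two break: H9-O5 forms, H9-C9 breaks and C7-N3 breaks. C9-C7 rises to a double bond, drawn trans, and C9 and C7 each bear one hydrogen on it. C7 is no longer a stereocentre. O5 now bears the former H9 as a hydroxyl group, N3 is a neutral amine nitrogen, and neither product carries a formal charge. Both barriers count from the reactant at its lowest located minimum, at B3LYP-D3(BJ)/def2-SVP, with geometries and harmonic frequencies of that level, as an ideal gas at 298.15 K and 1 atm; in this class one molecule passes through the saddle point. A free energy of activation holds more than the electronic barrier: the changes in zero-point energy and thermal enthalpy, and the entropy change times minus the temperature. For this step the calculation gives 18.7 kcal/mol in electronic energy and 12.9 kcal/mol in free energy: its correction is -5.8 kcal/mol. One molecule keeps its translation and nearly all its rotation: the entropy term alone comes to -1.4 kcal/mol. The class is counted over 86 steps: their median correction is -4.5 kcal/mol, and four in five of them fall between -5.5 kcal/mol and -3.5 kcal/mol; the step told here lies under that range. The electronic barrier of a further step, lowered by 4.5 kcal/mol, estimates the barrier in free energy; the margin, 1.0 kcal/mol, was enough for at least four in five counted steps. What the median correction gives here, 14.2 kcal/mol, misses the computed 12.9 kcal/mol by 1.3 kcal/mol: outside the margin. This step's electronic barrier is better taken from ωB97M-V/def2-TZVP, which on the same geometries gives 26.6 kcal/mol.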